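Two drawings to work from: the first reaction, `C=[C:5]([O:2]C)/[CH:10]=[N:9]/N>>C=[C:5]=[CH:10][N:9](N)[O:2]C`, and the second reaction, `[H]/N=C1/C/[C:12](=N/[H])[O:11][CH:1]1C>>[H]/N=C(/C/[CH:12]=N/[H])[C:1](C)=[O:11]`.

Start with the first reaction and read the left side. The reactant is an open chain: a methylene end double-bonded to C5, C5 carrying a methoxy group through O2, then C10, a carbon with one hydrogen, double-bonded to N9, and N9 carrying an amino group. One end of the chain is an enol ether and the other a hydrazone, joined by a single bond between C5 and C10. Hydrogens sit on the methylene end, on the methyl of the methoxy group, on C10 and on the amino nitrogen, and none of them moves.

Now the right side. The methylene end is still there, but C5 has lost its methoxy group and sits between two double bonds: the chain has become an allene, with C10 as its third carbon. N9 now carries the amino group, the methoxy group through O2, and a single bond to C10. Bond by bond: O2-N9 forms, C5-O2 breaks, C10-N9 drops to a single bond and C5-C10 rises to a double bond. O2 keeps its methyl group and swaps C5 for N9 as its other neighbour. C5 ends up bonded to carbons alone. What is there at the end that was not there at the start is a nitrogen-oxygen bond and the allene; the carbon-nitrogen double bond is gone. At the transition state the reacting atoms form a ring of four atoms: C5, C10, N9 and O2. The calculation carries the methoxy group from C5 to N9 through that ring.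

The level is ωB97M-V/def2-TZVP on geometries from B3LYP-D3(BJ)/def2-SVP in the gas phase throughout; each barrier is counted from the minimum at the reactant end of the path. A frequency calculation at B3LYP-D3(BJ)/def2-SVP gives the zero-point and thermal terms; the temperature is 298.15 K.

The first reaction's barrier in kcal/mol: electronic energy 90.0; with zero-point energy 86.4; enthalpy 86.6; free energy (harmonic, 1 atm) 86.3; free energy (low modes after Grimme, 1 M) 86.3.

Fresh drawing, fresh reading, now for the second reaction. The reactant holds a five-membered ring of four carbons and the oxygen O11. Going round it: C1, which carries a methyl group and the hydrogen H1; a ring carbon bearing an imine group; a methylene; C12, bearing a second imine group; then O11, which closes back to C1. Each imine nitrogen carries one hydrogen.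

On the right side the ring is gone. The product is an open chain: C1 now carries the methyl group and a double bond to O11, which makes it a ketone, and it is attached to the carbon bearing the imine group, then comes the methylene, then C12, an imine carbon that now holds the former H1. Bond by bond: C12-H1 forms, C1-H1 breaks, C12-O11 breaks and C1-O11 rises to a double bond. O11 starts with two neighbours, C1 and C12, and ends with C1 alone. C12 keeps its imine group and swaps O11 for H1. The imine groups stay imine groups on both sides, and the hydrogens on the nitrogens, the methylene and the methyl group stay where they are. What is there at the end that was not there at the start is the ketone and a hydrogen on the imine carbon C12. The reacting atoms at the transition state again form a ring of four atoms: C1, H1, C12 and O11. In the calculation H1 crosses from C1 to C12 through that ring.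

From electronic energy to free energy, the second reaction's barrier in kcal/mol reads 89.1 (electronic energy), 83.2 (zero-point energy added), 83.7 (enthalpy), 83.5 (free energy, harmonic, 1 atm), 83.0 (free energy, low modes after Grimme, 1 M).

From 1 atm to 1 M neither free-energy barrier moves: in each reaction one species becomes one saddle point. What is left of the last step once the standard state is set aside, 0.0 in the first reaction and -0.5 kcal/mol in the second, is the low modes' treatment after Grimme.

Back to the two drawings. Both reactions start and end neutral, with no charge drawn anywhere. In both, something leaves one atom and lands on another, and each ends with a new double bond: between two carbons in the first reaction, between carbon and oxygen in the second reaction. What travels differs: a methoxy group, attached through its oxygen, in the first reaction, and a lone hydrogen in the second reaction. The first reaction starts as an open chain and stays one; the second reaction starts as a ring and ends as an open chain. The surroundings differ too: a nitrogen-nitrogen bond on one side, two imine groups on the other, and the products are an allene and a ketone. Reading the two drawings side by side, in the second reaction a hydrogen is among the atoms whose bonds form or break, in the first reaction none is; both start from one molecule and end as one; the two are paired because their electronic barriers lie within 5.0 kcal/mol, their heavy atoms within three, they share no molecule and are not of one class.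

The two barriers, within 1.0 kcal/mol of each other in electronic energy, lie 3.3 kcal/mol apart in free energy (low modes after Grimme, 1 M), the first reaction's the higher.

Step by step, the first reaction's barrier less the second's changes by +2.3 with zero-point energy, by -0.3 on the way to enthalpy, by -0.1 on the way to free energy and by +0.5 kcal/mol in the last step: together +2.4 kcal/mol, from +0.9 kcal/mol in electronic energy to +3.3 kcal/mol in free energy (low modes after Grimme, 1 M); a plus raises the first reaction's barrier against the second's.

The largest of the four parts is that of zero-point energy; among pairs of this kind (a hydrogen at the changing bonds in one reaction alone; both from one molecule to one) chosen as this one is, computed alike, in which one step leads at all, it is that step in 74 of every 100.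

With zero-point energy the second reaction's barrier changes by -5.9 and the first reaction's by -3.6 kcal/mol: the lower step is the second reaction's.

In the second reaction, C1-H1 sits on the ring carbon that bears the methyl group, right beside the ring oxygen O11.

Before anything changes the first reaction has eight bonds to hydrogen as drawn, the second eight.

The first reaction has eight modes above 2,500 cm-1 in the reactant and eight at the saddle point; the second has eight and seven; in both the first count equals the number of bonds to hydrogen atoms; in the second reaction one bond to hydrogen breaks, C1-H1, and one such mode is missing at the saddle point; in the first reaction none breaks and none is missing.

Of the two zero-point steps the modes above 2,500 cm-1 give -0.6 in the first reaction and -4.1 kcal/mol in the second, the lower in the second reaction; all other modes together give -3.0 in the first and -1.8 kcal/mol in the second.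

The zero-point step is the lower where a hydrogen is among the atoms whose bonds form or break, as in 79 of 100 pairs of this kind; here every pair of the kind is counted, whichever step leads, and only the two zero-point steps are compared.

In the second reaction one stretch of a bond to hydrogen, a mode above 2,500 cm-1, is there in the reactant and not at the saddle point: that of the bond that breaks; its zero-point energy comes off the barrier; all other modes together close again 1.2 kcal/mol of the gap of 3.5 kcal/mol that the modes above 2,500 cm-1 put between the two zero-point steps.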